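On seeing `C=COC(=C)C(N)O` beside its three products, the forecaster pictured a single fragmentation in which six atoms close a ring. The structures as drawn are these: `C=[CH:7][O:4][C:6](=C)[CH:9](O)[NH2:1]>>[H]/[N:1]=[CH:9]\O.C=[C:6]=[O:4].C=[CH2:7]`. H1 sits on N1 in the reactant and on C7 in the ethylene product, so N1-H1 breaks and C7-H1 forms. The ether bond C7-O4 breaks, and the carbon-carbon bond C9-C6 breaks. The ring of reacting atoms holds H1, N1, C9, C6, O4 and C7. C9 bears a hydroxyl group, and C6 bears a methylene group outside the ring.

The forecaster reasoned that the hydroxyl group on C9 would ease the departure of C6. It reasoned that the methylene group on C6 would let that carbon become the middle atom of a ketene. The forecaster judged nitrogen a fair hydrogen donor, and it thought that the receiving alkene carbon would give the transfer no help. The hydrogen transfer was expected to carry a cost of its own. Three sigma bonds would have to loosen in one cyclic array, and the forecaster reasoned from this toward a barrier of the kind it associated with retro-ene fragmentations that release a ketene. The forecaster thought the three fragments stable closed-shell species, so it expected the energies of the two sides to lie close. From that balance the forecaster inferred a transition state of central character. H1 would then be shared between N1 and C7, and C9-C6 should be stretched accordingly.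

What the calculation gives can be set beside this, geometry first. The saddle point shows 1.27 Å for C7-H1 and 1.29 Å for N1-H1 and 1.77 Å for C9-C6 and 2.15 Å for C7-O4 at the transition state. For what follows, bond orders are Wiberg bond orders in the IAO basis and charges are IAO charges, at B3LYP-D3(BJ)/def2-SVP on the data set's geometries. On the hydrogen between its two partners, the calculation gives C7-H1 with a bond order of 0.50 at the transition state and N1-H1 with a bond order of 0.42. On the shares of change for the same pair: C7-H1 has made 53% of its change in bond order, and N1-H1 has made 54% of its change in bond order. The carbon-carbon bond and the ether bond can be put side by side: the bond order of C9-C6 at the transition state, 0.61, is larger than that of C7-O4, 0.27. Expressed as shares, C9-C6 has made 36% of its change in bond order at the transition state, and C7-O4 has made 74% of its change in bond order. On these two, at the transition state, C9-C6 is less advanced than C7-O4. For the remaining two bonds of the ring the calculation gives C9-N1 with a bond order of 1.29 at the transition state and C6-O4 with a bond order of 1.55. Across the ring, the four forming and breaking bonds have made 54% of their change in bond order on average, and the calculation gives a synchronicity of 0.88 at the transition state.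

The energies need their convention stated: unless something else is named, an energy here is an electronic energy at B3LYP-D3/TZVP in the gas phase, and a barrier is counted from the reactant as the data set optimised it on its own. Bond orders and charges are ours, at B3LYP-D3(BJ)/def2-SVP on the geometries of the RGD1 data set; the energies are that set's own, at B3LYP-D3/TZVP; the set assigned the saddle point to this reaction with a trained classifier, and it reports no path followed from it at a DFT level. What is shown, then, is a saddle point and the two sides as separate pictures. The calculation gives a barrier of 90.2 kcal/mol in electronic energy at B3LYP-D3/TZVP in the gas phase (above the reactant as the data set optimised it on its own). Between the two sides it gives an 18.1 kcal/mol reaction energy in electronic energy at B3LYP-D3/TZVP in the gas phase (between the molecules of the two sides, each as the data set optimised it on its own). At this level, the separate products lie further above the reactant than the forecaster's guess of close energies implied. For the back reaction the calculation gives a reverse barrier in electronic energy at B3LYP-D3/TZVP in the gas phase (above the separate products, each as the data set optimised it on its own) that comes to 72.2 kcal/mol.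

The verdicts come item by item. On the character of the saddle point: the blind forecast that the transition state would be central holds: this is a central transition state. On the bond from nitrogen to the hydrogen: the blind forecast of 1.35 Å for N1-H1 at the transition state is 0.06 Å longer than the calculated value and counts as a hit. On the carbon-carbon bond: the forecast of 2.10 Å for C9-C6 is 0.33 Å longer than the calculated value. On the height of the barrier: the blind forecast of 48.0 kcal/mol for the barrier in electronic energy at B3LYP-D3/TZVP in the gas phase (above the reactant as the data set optimised it on its own) lies 42.2 kcal/mol under the calculated value.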